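Look at what sits on the reacting atoms in `Fc1cccc([N:1]=[N+:6]=[N-:3])c1.COC(=O)C[C:7]#[CH:2]>>COC(=O)C[c:7]1[n:1](-c2cccc(F)c2)[n:6][n:3][cH:2]1`. N1 bears the aryl ring, with its fluorine meta to the azide. N3 is the far end of the azide and bears no group at all. On the alkyne, C2 carries a hydrogen, and C7 carries a methylene that leads on to the ester group.

The step drawn here, read from left to right, is a 1,3-dipolar cycloaddition of an azide to an alkyne.

Which bonds must form? Two, N1-C7 and N3-C2, and the product holds a ring of five atoms.

How high should the climb be? The forecaster reasoned that neither partner was strongly activated. It reasoned that the ester group was not conjugated with the triple bond. The forecaster judged the meta fluorine a small help. It reasoned that the methylene next to the aryl-bearing nitrogen would add to the barrier. And how far down should the step go? The forecaster reasoned that two strong new sigma bonds and an aromatic ring should outweigh the loss of the alkyne pi system.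

Turn now to the calculation: the level is ωB97M-V/def2-TZVP//B3LYP-D3(BJ)/def2-SVP in the gas phase, the energies are given in electronic energy and a barrier is counted from the separated molecules, unless something else is named. For the climb you get a 16.8 kcal/mol barrier in electronic energy above the separated molecules at ωB97M-V/def2-TZVP//B3LYP-D3(BJ)/def2-SVP in the gas phase. The blind forecast of 27.0 kcal/mol for the barrier in electronic energy above the separated molecules at ωB97M-V/def2-TZVP//B3LYP-D3(BJ)/def2-SVP in the gas phase turned out 10.2 kcal/mol too high.

Does that count have to begin at the separated molecules? Move the zero to the complex of the two partners and you have a 24.2 kcal/mol barrier in electronic energy above the complex of the two partners at ωB97M-V/def2-TZVP//B3LYP-D3(BJ)/def2-SVP in the gas phase. You can ask the same question at the level of the geometries. Counted from the complex of the two partners the barrier in electronic energy at B3LYP-D3(BJ)/def2-SVP in the gas phase is 10.2 kcal/mol higher than counted from the separated molecules. Keep basis-set superposition in mind: with a double-zeta basis, partners that sit close use each other's basis functions, so the complex and the saddle point both come out a few kcal/mol too low relative to the separated molecules.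

Now keep the geometries and change the method. The barrier in electronic energy above the separated molecules in the gas phase, always with the saddle point and the minima on both sides as optimised at B3LYP-D3(BJ)/def2-SVP, comes to 10.2 kcal/mol at B3LYP-D3(BJ)/def2-SVP, 14.4 kcal/mol at M06-2X/6-31G(d), 14.1 kcal/mol at PBE0-D3(BJ)/def2-TZVP, 15.8 kcal/mol at ωB97X-D/6-311+G(d,p) and 16.8 kcal/mol at ωB97M-V/def2-TZVP. What does each switch do, set against the method of the geometries? In electronic energy in the gas phase, the change from B3LYP-D3(BJ)/def2-SVP to M06-2X/6-31G(d)//B3LYP-D3(BJ)/def2-SVP raises the barrier, counted from the separated molecules, by 4.2 kcal/mol. Next, in electronic energy in the gas phase, the change from B3LYP-D3(BJ)/def2-SVP to PBE0-D3(BJ)/def2-TZVP//B3LYP-D3(BJ)/def2-SVP raises the barrier, counted from the separated molecules, by 3.9 kcal/mol. And for the remaining switch you have this: in electronic energy in the gas phase, the change from B3LYP-D3(BJ)/def2-SVP to ωB97X-D/6-311+G(d,p)//B3LYP-D3(BJ)/def2-SVP raises the barrier, counted from the separated molecules, by 5.6 kcal/mol.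

What about the surroundings? Take the continuum models one solvent at a time. At B3LYP-D3(BJ)/def2-SVP, in electronic energy, a conductor-like polarizable continuum model of acetonitrile in place of the gas phase raises the barrier, counted from the separated molecules, by 2.7 kcal/mol, and at B3LYP-D3(BJ)/def2-SVP, in electronic energy, the SMD (solvation model based on density) continuum model of acetonitrile in place of the gas phase raises the barrier, counted from the separated molecules, by 1.7 kcal/mol. Then, at B3LYP-D3(BJ)/def2-SVP, in electronic energy, a conductor-like polarizable continuum model of toluene in place of the gas phase raises the barrier, counted from the separated molecules, by 1.5 kcal/mol, and at B3LYP-D3(BJ)/def2-SVP, in electronic energy, the SMD (solvation model based on density) continuum model of toluene in place of the gas phase moves the barrier, counted from the separated molecules, by 0.6 kcal/mol: the two values count as about the same.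

Where does the step lead?

The path carries a -62.5 kcal/mol reaction energy in electronic energy between the minima at the two ends of the path at B3LYP-D3(BJ)/def2-SVP in the gas phase. The same path also carries a -65.5 kcal/mol reaction energy in electronic energy between the minima at the two ends of the path at ωB97M-V/def2-TZVP//B3LYP-D3(BJ)/def2-SVP in the gas phase. The step delivers a -72.6 kcal/mol reaction energy in electronic energy between the separate, relaxed molecules of the two sides at ωB97M-V/def2-TZVP//B3LYP-D3(BJ)/def2-SVP in the gas phase. The blind forecast of -60.0 kcal/mol for the reaction energy in electronic energy between the separate, relaxed molecules of the two sides at ωB97M-V/def2-TZVP//B3LYP-D3(BJ)/def2-SVP in the gas phase turned out 12.6 kcal/mol too high.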